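How does this step run, `N#CC[C:2]#[N+:3][S-:1].c1csc([CH:8]=[O:5])c1>>N#CC[C:2]1=[N:3][S:1][O:5][C@@H:8]1c1cccs1`, and how high is its barrier?

Start with the drawn structures. Partner A is `N#CC[C:2]#[N+:3][S-:1]`, which bears S1, C2 and N3, and partner B is `[O:5]=[CH:8]c1cccs1`, which bears O5 and C8. In partner A, C2 carries a methylene group with a cyano group on it, and N3 stands between C2 and S1. In partner B, C8 carries a hydrogen and the thiophene ring, and O5 is doubly bonded to C8. Two bonds form, C2-C8 and S1-O5. The product is drawn with a five-membered ring. C8-O5 drops to a single bond. C2-N3 is drawn triple in partner A and double in the product.

The step drawn here, read from left to right, is a 1,3-dipolar cycloaddition of a nitrile sulfide to a carbonyl group. This way round is computed here as a rival to the other one; whether partners of these two kinds take it in an experiment is not said here.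

Three questions are now open. How far have the new bonds come at the transition state? Which partner gives electrons on the way there? How high is the climb?

Take the geometry of the saddle point. The optimised structure, with a single imaginary frequency of 455i cm-1, has C2-C8 at 1.96 Å and S1-O5 at 2.40 Å at the transition state. For comparison, the path finishes with a C2-C8 distance of 1.54 Å at the product end of the path and an S1-O5 distance of 1.72 Å.

Now for the bonding. The charges are IAO charges and the bond orders are of Wiberg's kind, in the IAO basis, at B3LYP-D3(BJ)/def2-SVP. Here the bond order of C2-C8 at the transition state, 0.45, is larger than that of S1-O5, 0.30. In terms of progress, C2-C8 has made 48% of its change in bond order at the transition state, and S1-O5 has made 35% of its change in bond order. The two bonds already present in the partners stand at a C2-N3 bond order of 2.01 and a C8-O5 bond order of 1.47. Where does that place the structure between the two ends? The two forming bonds have made 41% of their change in bond order on average. The transition state is central, and along the path the bonds change in one stage.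

What about the electrons? Partner A has given up 0.20 e of charge at the transition state, and partner B has taken up 0.20 e of charge at the transition state. Looking at one atom of partner A, S1 carries -0.09 e on S1 at the reactant end of the path and 0.28 e on S1 at the transition state. On the orbital side, the gap from the HOMO of partner B to the LUMO of partner A at B3LYP-D3(BJ)/def2-SVP, 5.9 eV, is larger than the gap from the HOMO of partner A to the LUMO of partner B at B3LYP-D3(BJ)/def2-SVP, 4.3 eV.

That leaves the height of the step. Unless something else is named, an energy here is a free energy (harmonic, 1 atm) at ωB97M-V/def2-TZVP on geometries from B3LYP-D3(BJ)/def2-SVP in the gas phase, and a barrier is counted from the complex of the two partners. The climb to the transition state comes to a barrier of 25.2 kcal/mol in free energy (harmonic, 1 atm) above the complex of the two partners at ωB97M-V/def2-TZVP//B3LYP-D3(BJ)/def2-SVP in the gas phase. The step closes with a reaction energy of -15.6 kcal/mol in free energy (harmonic, 1 atm) between the minima at the two ends of the path at ωB97M-V/def2-TZVP//B3LYP-D3(BJ)/def2-SVP in the gas phase.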